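Let us begin with what is drawn on the board: `S=C1N[C@@H](N2N1CCC[CH2:4]2)c1ccc(N(C)C)cc1.c1c2c(ccc1)C(=O)[N:7]([O:8])C2=O>>S=C1N[C@@H](N2N1CCC[CH:4]2)c1ccc(cc1)N(C)C.c1cc2C(=O)[N:7]([OH:8])C(c2cc1)=O`. On the left, the substrate carries H4 on C4, and C4 is bonded to a ring nitrogen. The phthalimide oxyl has O8 on N7, and N7 is bonded to two carbonyl carbons. On the right, the former H4 is bonded to O8 and has left C4. So C4-H4 breaks and H4-O8 forms. This is a hydrogen atom transfer to the phthalimide N-oxyl radical.

Now we ask what someone would reason from these drawings alone. The forecaster was shown the drawings, the bonds that change, the method and what was asked, but no number. The forecaster reasoned that the lone pair of the nitrogen next to C4 would overlap with the developing radical there. It reasoned that this would weaken the carbon-hydrogen bond to roughly the strength of the oxygen-hydrogen bond formed, so the step should be close to thermoneutral. It thought that the two imide carbonyl groups would make the oxyl strongly electrophilic, and it expected polar stabilisation to lower the intrinsic barrier. The forecaster pictured the two partners held together by contact of the imide with the dimethylaminoaryl ring or with the thiourea hydrogen. Giving up part of that binding should raise the apparent barrier. The ring should also restrict the alignment of the lone pair with the breaking bond. The forecaster concluded with one figure for the barrier. It pictured the hydrogen near the midpoint between carbon and oxygen. It reasoned that the forming oxygen-hydrogen bond should be slightly shorter than the stretched carbon-hydrogen bond, because oxygen-hydrogen bonds would be intrinsically shorter.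

We turn to the calculation, and counting starts at the complex of the two partners, with gas-phase electronic energy. The energies and coordinates were taken from OrbMol v2, a neural network potential. The potential mimics ωB97M-V with def2-TZVPD. A small network taught on similar steps at the potential's target DFT level corrected each electronic energy.

How high is the climb? For this step we write down a barrier of 17.0 kcal/mol. The blind guess of 10.0 kcal/mol for the barrier proved 7.0 kcal/mol too low. Beside it on the board goes a reaction energy that comes to 9.2 kcal/mol between the minima at either end, the products staying together as one complex. At this level and between these minima, the step is more uphill than the forecaster's guess of close to thermoneutral. The barrier starts from one conformer and arrangement of the partners, and a lower one may exist.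

Now the geometry. The N7-O8 bond of the phthalimide oxyl appears in all three pictures, with N7-O8 measuring 1.25 Å at the path's start, N7-O8 at 1.33 Å at the transition state and N7-O8 at 1.36 Å in the path's last minimum. Next we take the carbon-hydrogen bond. The reactant side has C4-H4 measuring 1.10 Å at the start of the path, and the saddle point shows C4-H4 of length 1.24 Å in the transition state. The guess of 1.30 Å for C4-H4 was 0.06 Å too long. Then we take the oxygen-hydrogen bond. On the product side we find H4-O8 at 0.99 Å at the path's product end. The optimised saddle point has H4-O8 at 1.38 Å. The guess of 1.22 Å for H4-O8 turned out 0.16 Å too short. Zero-point energy is left out of the electronic energies, and a hydrogen moves in this step.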